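`c1ccc([CH:7]=[N+:3]=[N-:5])cc1.FC(F)C[C:8]#[CH:4]`

The ring of atoms in which the bonds change is made up of C7, N3, N5, C4 and C8, in the reaction `c1ccc([CH:7]=[N+:3]=[N-:5])cc1.FC(F)C[C:8]#[CH:4]>>FC(F)C[C:8]1=[CH:4][N:5]=[N:3][C@H:7]1c1ccccc1`. The step drawn here, read from left to right, is a 1,3-dipolar cycloaddition of a diazo compound to an alkyne. The left side holds two separate molecules. One is phenyldiazomethane, `[N-:5]=[N+:3]=[CH:7]c1ccccc1`: its diazo carbon C7 is doubly bonded to the central nitrogen N3, which is doubly bonded to the terminal nitrogen N5, and N3 bears a formal positive charge and N5 a formal negative one. The other is `[CH:4]#[C:8]CC(F)F`, a terminal alkyne whose triple bond joins the internal carbon C8 to the terminal carbon C4. The right side holds one molecule, `FC(F)C[C:8]1=[CH:4][N:5]=[N:3][C@H:7]1c1ccccc1`, a five-membered ring of three carbons and two nitrogens. Two bonds are new on the product side. C7-C8 forms between the diazo carbon and the internal alkyne carbon, and N5-C4 forms between the terminal nitrogen and the terminal alkyne carbon. C7-N3 drops to a single bond, and C8-C4 drops to a double bond. The formal charges on N3 and N5 are gone on the product side. C7 carries the phenyl group and one hydrogen, and in the product it is a stereocentre, drawn in one configuration. C8 carries a methylene group that bears a difluoromethyl group, and C4 carries one hydrogen. In this class two molecules become one; the geometries, the harmonic frequencies and the energies all come from one level, B3LYP-D3(BJ)/def2-SVP in the gas phase; both reaction energies are differences between the separate, relaxed molecules of the two sides, product side less reactant side; 298.15 K, every species an ideal gas at 1 atm. This step's reaction energy: -51.8 kcal/mol in electronic energy, -33.4 kcal/mol in free energy; the correction is +18.4 kcal/mol. By itself the entropy term is +14.8 kcal/mol: of two molecules' translation and rotation only one molecule's is left in the product; the remaining +3.6 kcal/mol of the correction comes from zero-point energy and thermal enthalpy. Taking every class together, over 22,021 computed steps in which two molecules become one, none larger than 28 non-hydrogen atoms, around a median of +18.1 kcal/mol, four in five of the corrections lie from +16.1 kcal/mol to +19.7 kcal/mol; for a step whose class is not counted, that gives: electronic reaction energy plus 18.1 kcal/mol, margin 2.0 kcal/mol. That margin comes from the classes counted, most of them cycloadditions, and does not hold for every class: many steps that join two molecules add only about 15 kcal/mol. Set apart as this class, 479 counted steps show a median correction of +17.6 kcal/mol, with +15.8 kcal/mol to +19.3 kcal/mol for four in five; this step's own correction lies inside that range. For a further step of the class: add 17.6 kcal/mol to its electronic reaction energy to obtain the one in free energy; margin 1.8 kcal/mol, that range's farthest reach from its median; a margin here is on the correction alone, not on the reaction energy's own accuracy. For this step the coarser estimate is -33.7 kcal/mol, the computed value -33.4 kcal/mol: 0.3 kcal/mol away, inside the coarser rule's margin of 2.0 kcal/mol. The class's rule yields -51.8 kcal/mol plus 17.6 kcal/mol, that is -34.2 kcal/mol, and leaves 0.8 kcal/mol to the computed -33.4 kcal/mol: inside the class's margin of 1.8 kcal/mol; the nearer estimate is the coarser one.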